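Two bonds have to be made in `O=C(c1cccc([C:7]#[N+:2][S-:8])c1)C(F)(F)F.Cl[C:5]#[CH:4]>>O=C(c1cccc(-[c:7]2[n:2][s:8][cH:4][c:5]2Cl)c1)C(F)(F)F`: C7-C5 forms between the nitrile carbon of the nitrile sulfide and the chlorine-bearing carbon of the alkyne, and S8-C4 forms between the sulfur end of the nitrile sulfide and the hydrogen-bearing carbon of the alkyne. No bond is drawn as breaking outright. The nitrile sulfide is a chain of C7, N2 and S8 with a triple bond between C7 and N2, a formal positive charge on N2 and a formal negative charge on S8. C7 bears a benzene ring, and that ring carries, meta to C7, a trifluoroacetyl group: a ketone whose carbonyl carbon also holds a trifluoromethyl group. The alkyne is chloroacetylene, a terminal alkyne with a triple bond between C5 and C4; C5 holds the chlorine and C4 the hydrogen. The computed order of C7-N2 and of C5-C4 goes down along the path. The product has a new five-membered ring of three carbons, one nitrogen and one sulfur, with the nitrogen and the sulfur bonded to each other. Chlorine now stands on a ring carbon next to the aryl-bearing one, and hydrogen on the ring carbon next to sulfur.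

This reaction's class has a card (the numbers of one class's reactions, counted together), which rests on 37 reactions of our own computing; each is, as drawn, a 1,3-dipolar cycloaddition of a nitrile sulfide to an alkyne; all of them pair a nitrile sulfide with a terminal alkyne; the card takes, of each reaction, the path that bonds the substituted carbon of the alkyne to the carbon end of the dipole. All energies here are electronic, at ωB97M-V/def2-TZVP//B3LYP-D3(BJ)/def2-SVP in the gas phase, and a barrier is measured from the separated molecules. 11.8 kcal/mol is the card's median barrier, and 10.7 kcal/mol to 12.5 kcal/mol holds eight of ten of its barriers. With each member left out in turn, the median of the others misses its barrier by 0.6 kcal/mol on the mean and comes within two kcal/mol for 100% of them. Left out in its turn, this reaction is given 11.8 kcal/mol. The calculation on this reaction itself puts the barrier at 11.4 kcal/mol. Against the card's middle eight tenths this barrier lies inside the span. Estimate and calculation lie 0.4 kcal/mol apart, the estimate too high; on the mean the card errs by 0.6 kcal/mol, so this miss is the smaller. At the saddle point, C7-C5 measures 2.38 Å to 2.40 Å in eight of ten of the card's reactions, 2.38 Å by the card's estimate and 2.38 Å in the calculation; S8-C4 measures 2.66 Å to 2.68 Å in eight of ten of the card's reactions, 2.67 Å by the card's estimate and 2.68 Å in the calculation.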